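What barrier does the step below have at each of four levels of theory, and how far does each value stand from the one at the level of the geometry?

The alkyne `CC(C)(F)[C:2]#[CH:1]` ends in C1, which bears one hydrogen and is joined to C2 by a triple bond; C2 bears a carbon that carries a fluorine and two methyl groups. The borane `C1CO[BH:6]O1` has B6, which bears H6 and two oxygens of a five-membered ring. As a whole the step reads `CC(C)(F)[C:2]#[CH:1].C1CO[BH:6]O1>>CC(C)(F)/[CH:2]=[CH:1]/[B:6]1OCCO1`. Two bonds form, C1-B6 and C2-H6, and one breaks, B6-H6. C1-C2, drawn triple on the left, stands double on the right.

As drawn, from left to right, this step is a hydroboration of an alkyne by a free monomeric borane, boron and hydrogen adding to one side over four centres.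

The saddle point and the minima on both sides were optimised at B3LYP-D3(BJ)/def2-SVP, and each of the other levels is a single point on those structures. How high is the barrier at each level, and what reaction energy belongs to it?

The setting, unless another is named: electronic energy, B3LYP-D3(BJ)/def2-SVP, the gas phase, with a barrier measured from the separated molecules. For the optimised structures themselves, the calculation gives a barrier that comes to 31.5 kcal/mol in electronic energy above the separated molecules at B3LYP-D3(BJ)/def2-SVP in the gas phase. The single point that keeps the functional and exchanges the basis set yields a barrier that comes to 33.5 kcal/mol in electronic energy above the separated molecules at B3LYP-D3(BJ)/6-31G(d)//B3LYP-D3(BJ)/def2-SVP in the gas phase. Keeping that basis set and exchanging the functional, the next single point returns a barrier that comes to 31.6 kcal/mol in electronic energy above the separated molecules at M06-2X/6-31G(d)//B3LYP-D3(BJ)/def2-SVP in the gas phase. The remaining single point, with both functional and basis set exchanged, arrives at a barrier that comes to 28.8 kcal/mol in electronic energy above the separated molecules at PBE0-D3(BJ)/def2-TZVP//B3LYP-D3(BJ)/def2-SVP in the gas phase.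

Now the reaction energies, in the same order. The optimised structures come with a reaction energy of -56.3 kcal/mol in electronic energy between the separate, relaxed molecules of the two sides at B3LYP-D3(BJ)/def2-SVP in the gas phase. The first single point yields a reaction energy of -55.8 kcal/mol in electronic energy between the separate, relaxed molecules of the two sides at B3LYP-D3(BJ)/6-31G(d)//B3LYP-D3(BJ)/def2-SVP in the gas phase. The second returns a reaction energy of -54.4 kcal/mol in electronic energy between the separate, relaxed molecules of the two sides at M06-2X/6-31G(d)//B3LYP-D3(BJ)/def2-SVP in the gas phase. The third arrives at a reaction energy of -56.4 kcal/mol in electronic energy between the separate, relaxed molecules of the two sides at PBE0-D3(BJ)/def2-TZVP//B3LYP-D3(BJ)/def2-SVP in the gas phase.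

How far does each barrier stand from that of the geometry's own level? Taking the single points in the same order, going from B3LYP-D3(BJ)/def2-SVP to B3LYP-D3(BJ)/6-31G(d)//B3LYP-D3(BJ)/def2-SVP, in electronic energy in the gas phase, raises the barrier, counted from the separated molecules, by 2.0 kcal/mol. Next, going from B3LYP-D3(BJ)/def2-SVP to M06-2X/6-31G(d)//B3LYP-D3(BJ)/def2-SVP, in electronic energy in the gas phase, moves the barrier, counted from the separated molecules, by 0.1 kcal/mol: the two values count as about the same. Finally, going from B3LYP-D3(BJ)/def2-SVP to PBE0-D3(BJ)/def2-TZVP//B3LYP-D3(BJ)/def2-SVP, in electronic energy in the gas phase, lowers the barrier, counted from the separated molecules, by 2.7 kcal/mol.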